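In `C[Si](C)(C)C=[C:2]=[O:6].C[C:7](C)=[C:8]=O>>C[Si](C)(C)/C=[C:2]1\[O:6][C:8](=O)[C:7]1(C)C`, two methyl groups sit on C7, and the carbon next to C2 carries a trimethylsilyl group and one hydrogen. C8 bears nothing beyond C7 and its own oxygen, and C2 bears nothing beyond O6 and that silyl-bearing carbon. One molecule is trimethylsilylketene, a chain in which the silyl-bearing carbon is double-bonded to C2 and C2 is double-bonded to O6. The other is dimethylketene, a chain in which C7 is double-bonded to C8 and C8 is double-bonded to its oxygen. Two bonds form between these molecules: C7-C2 joins the dimethyl carbon of one ketene to the central carbon of the other, and C8-O6 joins the central carbon of dimethylketene to the oxygen of the silyl ketene. C7-C8 drops to a single bond, and C2-O6 drops to a single bond. The product has a new lactone ring of four atoms. In that ring, C2 keeps a double bond pointing out to the silyl-bearing carbon, C8 is the lactone carbonyl carbon, and O6 is the ring oxygen.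

The numbers of 45 reactions of our own computing, each, as drawn, a [2+2] cycloaddition of two ketenes to a 4-alkylidene beta-lactone (the diketene type), stand together on a card (a summary in numbers, counted over reactions of one class) of this reaction's class; they all pair ketene or a monosubstituted ketene with a disubstituted ketene. The level is ωB97M-V/def2-TZVP//B3LYP-D3(BJ)/def2-SVP in the gas phase, the energies are electronic, and a barrier counts from the separated molecules. On the card the middle eight tenths of the barriers run from 9.6 kcal/mol to 21.5 kcal/mol, around a median of 16.0 kcal/mol. For a member left out, the estimate by the others' median lies 3.7 kcal/mol from its calculated barrier on the mean; it comes within two kcal/mol for 33% of the members. Without this reaction in the count the card's median, its estimate, is 15.9 kcal/mol. This reaction's calculated barrier is 21.2 kcal/mol. Held against the range that eight in ten of the card's barriers fill, this barrier lies inside it. The estimate missed by 5.3 kcal/mol, too low; that is larger than the card's mean error of 3.7 kcal/mol. At the saddle point, for C7-C2 the card's middle eight tenths run from 1.63 Å to 2.05 Å, the card's estimate is 1.90 Å, the calculated length 1.70 Å; for C8-O6 the card's middle eight tenths run from 2.18 Å to 2.53 Å, the card's estimate is 2.42 Å, the calculated length 2.37 Å.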